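`C/[CH:4]=[S+:6]/[O-:1].CC(=O)[C:5]#[CH:7]`

On C4 of `C/[CH:4]=[S+:6]/[O-:1]` sit a methyl group and one hydrogen, and C4 is double-bonded to S6, which carries O1. S6 bears the formal positive charge, O1 the formal negative one. In `CC(=O)[C:5]#[CH:7]` a triple bond joins C5, which carries the acetyl group, to C7, which carries a hydrogen.

The product `CC(=O)[C:5]1=[CH:7][C@@H:4](C)[S:6][O:1]1` has a ring of five atoms: C5, C7, C4, S6 and O1. C4-C7 forms and O1-C5 forms, so two new bonds close the ring. C4-S6 drops to a single bond. C5-C7 stands as a double bond in the ring, with the acetyl group still on C5.

At the transition state the reacting atoms form a ring of five atoms. Three questions are open. How high is this saddle point? From which starting point is its height counted? What do other levels of theory give on the same geometries?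

To put a height on it: the level is ωB97M-V/def2-TZVP//B3LYP-D3(BJ)/def2-SVP in the gas phase and the energies are given in electronic energy, unless something else is named; a barrier is counted from the separated molecules. For this step the calculation finds a 17.1 kcal/mol barrier in electronic energy above the separated molecules at ωB97M-V/def2-TZVP//B3LYP-D3(BJ)/def2-SVP in the gas phase.

That height has the separated molecules as its zero. What does the climb come to from the other starting point? The saddle point stands at a 24.0 kcal/mol barrier in electronic energy above the complex of the two partners at ωB97M-V/def2-TZVP//B3LYP-D3(BJ)/def2-SVP in the gas phase.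

How far apart do the two zeros lie at the level of the geometry itself? Counted from the complex of the two partners the barrier in electronic energy at B3LYP-D3(BJ)/def2-SVP in the gas phase is 10.3 kcal/mol higher than counted from the separated molecules. The depth of the complex is no sharp number here: in a double-zeta basis close partners borrow each other's basis functions, and that lowers both the complex and the transition state by a few kcal/mol against the separated molecules.

That leaves the level of theory. The geometries stay as they are, and the energy is evaluated anew on them. What does each level give? In the calculation, the barrier in electronic energy above the separated molecules in the gas phase, always with the saddle point and the minima on both sides as optimised at B3LYP-D3(BJ)/def2-SVP, comes to 6.3 kcal/mol at B3LYP-D3(BJ)/def2-SVP, 10.2 kcal/mol at M06-2X/6-31G(d), 11.7 kcal/mol at ωB97X-D/def2-SVP, 18.9 kcal/mol at ωB97X-D/def2-TZVP and 17.1 kcal/mol at ωB97M-V/def2-TZVP.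

Three of these values can be set against the geometry's own. The first comparison runs as follows: set against B3LYP-D3(BJ)/def2-SVP, M06-2X/6-31G(d)//B3LYP-D3(BJ)/def2-SVP raises the barrier, counted from the separated molecules, by 3.9 kcal/mol, both in electronic energy in the gas phase. Next, set against B3LYP-D3(BJ)/def2-SVP, ωB97X-D/def2-SVP//B3LYP-D3(BJ)/def2-SVP raises the barrier, counted from the separated molecules, by 5.4 kcal/mol, both in electronic energy in the gas phase. Then, set against B3LYP-D3(BJ)/def2-SVP, ωB97X-D/def2-TZVP//B3LYP-D3(BJ)/def2-SVP raises the barrier, counted from the separated molecules, by 12.7 kcal/mol, both in electronic energy in the gas phase.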